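The reactant `C[C:9](=O)[N:8](O)[C:7](O)=[O:1]` carries two acyl-type carbons on one nitrogen. N8 bears a hydroxyl group, the acetyl carbon C9, and the carbon C7, which itself holds a hydroxyl group and the doubly bonded oxygen O1. In the product `C[C:9](=O)[O:1]/[C:7](O)=[N:8]/O` the acetyl group sits on O1, and N8 is joined to C7 by a double bond. Reading one drawing against the other gives the bonds that change. C9-O1 forms. N8-C9 breaks. N8-C7 rises to a double bond, and C7-O1 drops to a single bond. The acetyl carbon thus moves from nitrogen to oxygen across the carbon between them, and the reacting atoms C9, N8, C7 and O1 form a ring of four atoms at the transition state.

How high is the barrier of such a shift, judged before the case itself is treated? A collection of related reactions supplies a starting value. The class is defined by the bonds that form, break and change their bond order (C9-O1 forms, N8-C9 breaks, and N8-C7 and C7-O1 change their bond order), by one reactant molecule and by the RGD1 data set, computed anew at B3LYP-D3(BJ)/def2-SVP; nothing else is shared by rule. The numbers of the class are counted over the 41 reactions of this class from the RGD1 data set that we have computed anew, each with a path of our own that joins its two ends. For what comes next, energies are given in electronic energy at ωB97M-V/def2-TZVP//B3LYP-D3(BJ)/def2-SVP in the gas phase, unless something else is named, and a barrier is counted from the minimum at the reactant end of the path. The spread of the collection is described by a median barrier of the class of 54.4 kcal/mol in electronic energy above the minimum at the reactant end of the path and by a 90th-percentile barrier of the class of 64.8 kcal/mol. The median is a statistic of the collection and is not this reaction's barrier; it serves as the anchor.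

What does this procedure say for the acetyl shift drawn above? Checked against the calculation, the class card's estimate of 54.8 kcal/mol for the barrier in electronic energy above the minimum at the reactant end of the path at ωB97M-V/def2-TZVP//B3LYP-D3(BJ)/def2-SVP in the gas phase, made without this reaction, came out 21.7 kcal/mol too high. How reliable is the procedure over its own collection? The test yields a mean absolute error of 9.2 kcal/mol for the card's own estimate of the barrier in electronic energy (the median of the other members), each member left out in turn.

Now the case itself. The path computed for this reaction has a barrier of 33.1 kcal/mol in electronic energy above the minimum at the reactant end of the path at ωB97M-V/def2-TZVP//B3LYP-D3(BJ)/def2-SVP in the gas phase. Where does the product lie relative to the reactant? The two ends of the path are separated by a reaction energy of 9.8 kcal/mol in electronic energy between the minima at the two ends of the path at ωB97M-V/def2-TZVP//B3LYP-D3(BJ)/def2-SVP in the gas phase.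

The geometry of the four-atom ring remains. How far apart are the migrating carbon and its two partners at the saddle points of the collection? For the breaking bond the statistics give a 10th-percentile N8-C9 length of 1.72 Å at the transition states of the class, a median N8-C9 length of 1.93 Å and a 90th-percentile N8-C9 length of 2.06 Å. For the forming bond they give a 90th-percentile C9-O1 length of 2.01 Å. The optimised saddle point of this reaction has lengths of 1.86 Å for C9-O1 and 1.95 Å for N8-C9 at the transition state. For the new bond, the class card's estimate of 1.78 Å for C9-O1 at the transition state, made without this reaction, came out 0.08 Å too short. For the old bond, the class card's estimate of 1.92 Å for N8-C9 at the transition state, made without this reaction, came out 0.03 Å too short. Which of the two bonds has changed further at that point, and where along the path does the point lie? To fix the measure, by bond order is meant the Wiberg bond order in the IAO basis, at B3LYP-D3(BJ)/def2-SVP. On that measure, at the transition state, C9-O1 is less advanced than N8-C9, and the saddle point is central.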